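In `CS/[CH:9]=[CH:5]/[CH:1]=[CH2:3]` a methylthio group sits on C9, one end of the diene chain, and C3 at the other end is a methylene end. In `Clc1ccccc1[CH:6]=[O:8]` the aldehyde carbon C6 carries a phenyl ring with a chlorine beside the point of attachment, and O8 is the carbonyl oxygen.

The drawn change is `CS/[CH:9]=[CH:5]/[CH:1]=[CH2:3].Clc1ccccc1[CH:6]=[O:8]>>CS[C@H:9]1[CH:5]=[CH:1][CH2:3][O:8][C@@H:6]1c1ccccc1Cl`. As drawn, from left to right, this step is a hetero-Diels-Alder reaction of a diene with a heterodienophile. Two bonds form, C9-C6 and C3-O8, and a six-membered ring closes around O8. C6-O8 drops to a single bond, C9-C5 and C1-C3 drop to single bonds, and C5-C1 rises to a double bond.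

How costly should this be? The forecaster reasoned that the strong carbonyl pi bond would make the addition costly. It thought that the new carbon-oxygen sigma bond would be no especially strong one. It expected the methylthio group to lower the barrier as a donor.

How far down should the product lie? The forecaster argued that two pi bonds would be traded for two sigma bonds. It concluded that the product should lie below the reactants by less than in an all-carbon cycloaddition, since the carbonyl pi bond would be a strong one to lose.

How high is the saddle point? The level is ωB97M-V/def2-TZVP//B3LYP-D3(BJ)/def2-SVP in the gas phase, the energies are given in electronic energy and a barrier is counted from the separated molecules, unless something else is named. The calculation finds a barrier that comes to 26.6 kcal/mol in electronic energy above the separated molecules at ωB97M-V/def2-TZVP//B3LYP-D3(BJ)/def2-SVP in the gas phase. The blind forecast of 24.0 kcal/mol for the barrier in electronic energy above the separated molecules at ωB97M-V/def2-TZVP//B3LYP-D3(BJ)/def2-SVP in the gas phase proved 2.6 kcal/mol too low.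

What happens to that figure as the kind of energy changes? Zero-point energy is the vibrational energy that a molecule keeps even at absolute zero. With it included, the saddle point shows a barrier that comes to 28.7 kcal/mol in electronic energy with zero-point energy above the separated molecules at ωB97M-V/def2-TZVP//B3LYP-D3(BJ)/def2-SVP in the gas phase. Enthalpy brings a barrier that comes to 27.6 kcal/mol in enthalpy above the separated molecules at ωB97M-V/def2-TZVP//B3LYP-D3(BJ)/def2-SVP in the gas phase. Free energy brings a barrier that comes to 43.6 kcal/mol in free energy (harmonic, 1 atm) above the separated molecules at ωB97M-V/def2-TZVP//B3LYP-D3(BJ)/def2-SVP in the gas phase. Low modes treated after Grimme bring a barrier that comes to 44.0 kcal/mol in free energy (low modes after Grimme, 1 atm) above the separated molecules at ωB97M-V/def2-TZVP//B3LYP-D3(BJ)/def2-SVP in the gas phase. The standard state comes next, and the harmonic treatment has a barrier that comes to 41.7 kcal/mol in free energy (harmonic, 1 M) above the separated molecules at ωB97M-V/def2-TZVP//B3LYP-D3(BJ)/def2-SVP in the gas phase. The Grimme treatment has a barrier that comes to 42.1 kcal/mol in free energy (low modes after Grimme, 1 M) above the separated molecules at ωB97M-V/def2-TZVP//B3LYP-D3(BJ)/def2-SVP in the gas phase.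

Which zero stands under these figures? Each of them starts from the separated molecules. The complex of the two partners, the minimum at the reactant end of the path, is a second zero. That zero yields a barrier that comes to 32.8 kcal/mol in electronic energy above the complex of the two partners at ωB97M-V/def2-TZVP//B3LYP-D3(BJ)/def2-SVP in the gas phase.

How far apart do the two zeros lie? Counted from the complex of the two partners the barrier in electronic energy at B3LYP-D3(BJ)/def2-SVP in the gas phase is 9.2 kcal/mol higher than counted from the separated molecules. The depth of the complex is no sharp number here: in a double-zeta basis close partners borrow each other's basis functions, and that lowers both the complex and the transition state by a few kcal/mol against the separated molecules.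

Where does the step lead? The path ends with a -18.6 kcal/mol reaction energy in electronic energy between the minima at the two ends of the path at ωB97M-V/def2-TZVP//B3LYP-D3(BJ)/def2-SVP in the gas phase. The geometry method has a -13.2 kcal/mol reaction energy in electronic energy between the minima at the two ends of the path at B3LYP-D3(BJ)/def2-SVP in the gas phase. The two sides show a -24.8 kcal/mol reaction energy in electronic energy between the separate, relaxed molecules of the two sides at ωB97M-V/def2-TZVP//B3LYP-D3(BJ)/def2-SVP in the gas phase. The blind forecast of -18.0 kcal/mol for the reaction energy in electronic energy between the separate, relaxed molecules of the two sides at ωB97M-V/def2-TZVP//B3LYP-D3(BJ)/def2-SVP in the gas phase proved 6.8 kcal/mol too high.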